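On seeing the structures, the forecaster thought of a cyclic fragmentation in a cramped ring. The reactant `C[NH:1][C@H:4](N)[CH:6]=O` carries the methylamino nitrogen N1 with its hydrogen H1 on C4, and C4 also bears the free amino group and the aldehyde carbon C6. The products are `C/[N:1]=[CH:4]/N` and `[CH2:6]=O`. To get there, N1-H1 breaks, C6-H1 forms, C4-C6 breaks, and C4-N1 rises to a double bond. The reacting atoms N1, C4, C6 and H1 close a ring of four atoms at the transition state.

How high would such a ring push the barrier? The forecaster reasoned that a four-membered hydrogen shift should be costly, since the hydrogen would have to bridge two atoms kept close by the short ring. It reasoned further that the orbital alignment for the new bond to C6 would be poor. Against that, the forecaster argued that the two nitrogen substituents on C4 should stabilise the electron deficiency expected there as the bond to C6 lengthens. The forecaster concluded that this push would soften the barrier.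

What would the geometry of the saddle point look like? The forecaster pictured the carbon-carbon bond as the one that would be stretched a good deal. The bond from nitrogen to hydrogen was expected to be only partly broken, since the forecaster thought the hydrogen would trail the carbon-carbon cleavage. The forecaster judged that the bond changes would each stand near their midpoint, and it reasoned that the transition state would therefore be central.

Now the geometry of the optimised structures. The nitrogen-hydrogen bond starts with N1-H1 at 1.02 Å at the reactant end of the path, and the saddle point has N1-H1 at 1.53 Å at the transition state. On this distance, the forecast of 1.30 Å for N1-H1 is 0.23 Å shorter than the calculated value.

The carbon-carbon bond comes next. The reactant minimum shows C4-C6 at 1.52 Å at the reactant end of the path, and the saddle point shows C4-C6 at 1.73 Å at the transition state. The forecast of 2.02 Å for C4-C6 is 0.29 Å longer than the calculated value.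

The new bond to C6 completes the ring: the calculation finds C6-H1 at 1.27 Å, against C6-H1 at 1.11 Å at the product end of the path.

How far has each bond come in terms of bond order? A word on definitions: the charges are IAO charges and the bond orders are of Wiberg's kind, in the IAO basis, at B3LYP-D3(BJ)/def2-SVP. By that count N1-H1 stands at 71% of its change in bond order at the transition state, and C6-H1 stands at 63% of its change in bond order. For the remaining bond, C4-C6 stands at 31% of its change in bond order. Along the whole path, along the path N1-H1 changes before C4-C6, and along the path C6-H1 changes before C4-C6. The forecaster's guess that the hydrogen would trail the carbon-carbon cleavage therefore does not hold. As an overall figure, the three forming and breaking bonds have made 55% of their change in bond order on average at the transition state. Concerning the position of the saddle point, the blind forecast that the transition state would be central holds: the transition state is central.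

What does the path cost? As a convention, what follows is electronic energy at M06-2X/def2-TZVP on geometries from B3LYP-D3(BJ)/def2-SVP in the gas phase wherever nothing else is named, with each barrier counted from the minimum at the reactant end of the path. Across the fragmentation the computed structures yield a 7.0 kcal/mol reaction energy in electronic energy between the minima at the two ends of the path at M06-2X/def2-TZVP//B3LYP-D3(BJ)/def2-SVP in the gas phase. The geometry level itself has a barrier in electronic energy above the minimum at the reactant end of the path at B3LYP-D3(BJ)/def2-SVP in the gas phase that comes to 79.9 kcal/mol. The climb to the four-membered ring comes out as a barrier in electronic energy above the minimum at the reactant end of the path at M06-2X/def2-TZVP//B3LYP-D3(BJ)/def2-SVP in the gas phase that comes to 83.5 kcal/mol. As to that height, the blind forecast of 42.0 kcal/mol for the barrier in electronic energy above the minimum at the reactant end of the path at M06-2X/def2-TZVP//B3LYP-D3(BJ)/def2-SVP in the gas phase lies 41.5 kcal/mol under the calculated value.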